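Read the drawing of the starting material, `CCC(=O)c1ccccc1-[c:1]1[n:3][n:6][n:4](C)[n:7]1`: a methyl group sits on N4 and an aryl group sits on C1. That aryl group is a benzene ring, and the ring carbon next to the one joined to C1 carries a propanoyl group, an ethyl ketone. The heterocycle is a five-membered ring of one carbon and four nitrogens. Going round it from the carbon, the atoms run C1, N3, N6, N4, N7 and back to C1. N7 therefore stands between the two substituted ring atoms, and it carries no group of its own. N3 and N6 are the other two ring nitrogens, and they carry no group either. The whole reaction, as drawn, is `CCC(=O)c1ccccc1-[c:1]1[n:3][n:6][n:4](C)[n:7]1>>CCC(=O)c1ccccc1[C:1]#[N+:7][N-:4]C.[N:3]#[N:6]`. One molecule goes in and two come out, with nothing else added. C1-N3 breaks and N4-N6 breaks, and that cuts the ring into two parts. N3 and N6 leave as dinitrogen, `N#N`, drawn with a triple bond between them and carrying no substituent away. C1, N7 and N4 stay joined as an open chain of three atoms, and that chain is the other product, `CCC(=O)c1ccccc1[C:1]#[N+:7][N-:4]C`. In it C1-N7 is drawn as a triple bond, N7 has a formal plus charge and N4 a formal minus charge, so the molecule is neutral overall. The aryl group stays on C1, with the propanoyl group still on its neighbouring ring carbon and drawn the same on both sides of the arrow. The methyl group stays on N4, so the two substituents end up at the two ends of the chain, with bare N7 in the middle.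

As drawn, this reaction is a loss of dinitrogen from a 2,5-disubstituted tetrazole to a nitrile imine; a card of that class is counted over 39 such reactions that we have computed ourselves, each with a path that joins its two ends; all of them have an acceptor group, an alkyl group or a substituted alkyl group as their varied group; the same holds of this reaction, which is not one of them. Energies are electronic energies at ωB97M-V/def2-TZVP//B3LYP-D3(BJ)/def2-SVP in the gas phase; a barrier counts from the minimum at the reactant end of the path. Eight of ten barriers of the card lie between 45.7 kcal/mol and 52.9 kcal/mol; the median, 51.5 kcal/mol, is the estimate for this reaction. The card's test on itself: each member is left out in turn and given the median of the others; the mean absolute error is 2.3 kcal/mol, and 79% of the estimates lie within two kcal/mol. This reaction's calculated barrier is 51.8 kcal/mol. This barrier lies inside the span in which eight of ten of the card's barriers lie. The estimate is 0.3 kcal/mol too low; this miss is smaller than the card's mean error, 2.3 kcal/mol. At the saddle point, C1-N3: between 1.78 Å and 1.83 Å in eight of ten of the card's reactions, 1.81 Å in their median, which is the estimate, 1.81 Å in the calculation, 0.00 Å apart; N4-N6: between 2.13 Å and 2.26 Å in eight of ten of the card's reactions, 2.16 Å in their median, which is the estimate, 2.13 Å in the calculation, 0.03 Å apart. Judged by how far the bond changes have come, the transition state is late.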